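`CC(C)[C:3]#[N+:6][O-:5].CO/[CH:2]=[CH:8]/C`

Start with the ring: at the transition state the reacting atoms C3, N6, O5, C2 and C8 form a ring of five atoms, and every bond change of this reaction sits inside it: `CC(C)[C:3]#[N+:6][O-:5].CO/[CH:2]=[CH:8]/C>>CO[C@@H:2]1[O:5][N:6]=[C:3](C(C)C)[C@H:8]1C`.

One partner is the nitrile oxide `CC(C)[C:3]#[N+:6][O-:5]`. Read it along its chain: an isopropyl group on C3, then the triple bond C3-N6, then N6 with a formal plus charge, then O5 with a formal minus charge. So the reacting unit here is three atoms long, with carbon at one end and oxygen at the other. The other partner is the alkene `C/[CH:8]=[CH:2]/OC`: C2 and C8 share the double bond, C2 carries a methoxy group and one hydrogen, C8 carries a methyl group and one hydrogen, and as drawn the methoxy and methyl groups stand trans across that double bond. Three atoms on one side, two on the other: both ends of the three-atom unit have to reach an alkene carbon.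

The product `CO[C@@H:2]1[O:5][N:6]=[C:3](C(C)C)[C@H:8]1C` says which end goes where. C3, the carbon with the isopropyl group, is bonded to C8, the carbon with the methyl group. O5 is bonded to C2, the carbon with the methoxy group, so C2 ends up with two oxygens on it. That makes two new bonds in the same step: C3-C8 forms and O5-C2 forms. C8-C2 drops to a single bond, and C3-N6 drops to a double bond, the one double bond in the product ring. N6 and O5 are joined by a single bond as drawn on both sides, and the product carries no formal charges. The ring reads O5, N6, C3, C8, C2, an isoxazoline, with stereocentres at C2 and C8. Nothing leaves: every atom of both partners is in the product.

No structure was relaxed in a solvent: each number there rests on single points at the gas-phase geometries and is set against the gas phase; energies are electronic, at B3LYP-D3(BJ)/def2-SVP, the barrier counted from the complex of the two partners; 0.5 kcal/mol or less counts as about the same.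

The calculation finds a barrier of 15.1 kcal/mol in the gas phase for this step.

For acetonitrile, the conductor-like model lowers the barrier by 0.6 kcal/mol; SMD lowers it by 0.4 kcal/mol: the second counts as about the same as in the gas phase.

For toluene, the conductor-like model lowers the barrier by 0.3 kcal/mol; SMD raises it by 0.2 kcal/mol: both count as about the same as in the gas phase.

Acetonitrile and toluene leave the barrier about where the other does, 0.3 kcal/mol apart, both in the conductor-like model.

Charges are IAO charges.

The labelled atoms are C3, N6 and O5 of the nitrile oxide and C2 and C8 of the alkene; at them C3-C8 and O5-C2 form, while C3-N6 drops to a double bond and C8-C2 drops to a single bond.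

Signs aside, the labelled atoms bear about as much charge at the transition state as at the reactant end of the path.

Take 100 steps computed alike whose labelled atoms bear about as much charge, signs aside, at the transition state: acetonitrile in the conductor-like model lowers the barrier in 51 of them, leaves it about the same in 33 and raises it in 16; this step is among the 51 with the lower barrier; in SMD acetonitrile leaves this step's barrier about the same.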